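Which bonds change in the step `C/[CH:8]=[N+:4](/C)[O-:7].C/[N:3]=[CH:2]/CC(F)F>>C[C@H:8]1[N:4](C)[O:7][C@H:2](CC(F)F)[N:3]1C`, and how high is its barrier?

As drawn, from left to right, this step is a 1,3-dipolar cycloaddition of a nitrone to an imine.

C8-N3 and O7-C2 are the two bonds that form, and no bond breaks. C8-N4 drops to a single bond, and N3-C2 drops to a single bond. One reactant is the nitrone: C8 carries a methyl group and a hydrogen and is double-bonded to N4, while N4 carries a methyl group and O7, with a formal plus charge on N4 and a formal minus charge on O7. The other reactant is the imine: N3 carries a methyl group and is double-bonded to C2, and C2 carries a hydrogen and a difluoroethyl group, whose methylene end is bonded to C2 and whose other carbon holds both fluorines. The product has no formal charges, and its five-membered ring runs C8, N4, O7, C2, N3 and back to C8. C8 and C2 are stereocentres in the product, each with one hydrogen, and the drawing gives each a definite configuration.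

Barriers are heights above the separated molecules; nothing was optimised in a solvent model: the gas-phase geometries are kept, and the energy in such a model is computed on them as they are; the level is B3LYP-D3(BJ)/def2-SVP throughout, and the kind of energy is electronic. This step's barrier is 14.0 kcal/mol in the gas phase and 18.0 kcal/mol in a conductor-like polarizable continuum model of acetonitrile; that makes a shift of +4.0 kcal/mol. With 63 steps of this class counted, a median shift of +3.7 kcal/mol is found, and a span of +2.4 kcal/mol to +4.8 kcal/mol for eight of ten; this step belongs to those counted and lies within that span. If a further step of this class is in question, its barrier in the gas phase plus 3.7 kcal/mol stands for the one in the conductor-like model of acetonitrile; the margin that goes with the estimate is 1.3 kcal/mol, the farthest that the span runs from its median; that margin is on the change of medium alone. For the step at hand, 14.0 kcal/mol plus 3.7 kcal/mol gives 17.7 kcal/mol; the barrier computed in the conductor-like model of acetonitrile is 18.0 kcal/mol, and that leaves 0.3 kcal/mol, inside the margin; without the 3.7 kcal/mol of the rule the gap is 4.0 kcal/mol.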